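What can be read off the drawing before any number is asked for? The reactant `C=[C:8](/C(N)=C\C)[C:2](=O)[OH:1]` carries a carboxylic acid group on C8. C8 is also one end of a terminal double bond to a methylene carbon. Its third neighbour is a carbon that bears an amino group and is doubly bonded to a methyl-bearing carbon. The products are `C=[CH:8]/C(N)=C\C` and `O=[C:2]=[O:1]`. Between the two drawings O1-H1 breaks, C2-C8 breaks, and C8-H1 forms. The four reacting atoms C8, C2, O1 and H1 make a ring of four atoms at the transition state.

What would one guess from this alone? The forecaster reasoned that a hydrogen handed to a vinylic carbon within so tight a ring should cost a great deal of energy. It thought that the amino group, placed on the neighbouring carbon, would send its donation to the methyl-bearing carbon and would do little for C8. The forecaster concluded that the conjugated substituent should bring the barrier down only slightly. For the geometry, the forecaster pictured H1 well detached from O1 and approaching C8. It reasoned that such a stretch of O1-H1 would cost that bond a greater share of its order than C8-H1 would have won, and it expected O1-H1 to be the bond further along.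

Bond orders (Wiberg, IAO basis) and IAO charges are ours, at B3LYP-D3(BJ)/def2-SVP on the geometries of the RGD1 data set. The saddle point and the energies are that set's own: electronic energies at B3LYP-D3/TZVP in the gas phase, each side as the set optimised it, each molecule on its own. The set assigned the saddle point to this reaction with a trained classifier, and it reports no path followed from it at a DFT level.

Where does H1 sit between its two partners, and how wide is the gap to the leaving carbon? The optimised saddle point has C8-H1 at 1.34 Å and O1-H1 at 1.36 Å and C2-C8 at 1.80 Å at the transition state. On the carbon side of the hydrogen: the forecast of 1.38 Å for C8-H1 was 0.04 Å too long, which counts as a hit. The forecast of 1.30 Å for O1-H1 was 0.06 Å too short, which counts as a hit.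

Distances alone do not say how much bonding is left, and bond orders answer that. On how far each has come: O1-H1 has made 66% of its change in bond order, and C8-H1 has made 43% of its change in bond order. For this pair of bonds to H1, the blind forecast that O1-H1 would be further along than C8-H1 at the transition state has the numbers leaning in its favour: they put O1-H1 ahead, though not by enough on every measure for a firm call. What of the carbon-carbon bond? C2-C8 has made 44% of its change in bond order at the transition state. Set against the others, O1-H1 is further along than C2-C8 at the transition state, and C2-C8 and C8-H1 are about equally far along at the transition state. Which side does the saddle point look like? The three forming and breaking bonds have made 51% of their change in bond order on average at the transition state, and this is a central transition state.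

Only now the height. The calculation finds a 67.8 kcal/mol barrier above the reactant. As to the energy estimate, the blind forecast of 64.0 kcal/mol for the barrier was 3.8 kcal/mol too low. How do the two sides compare? The step has a reaction energy that comes to -8.1 kcal/mol. The way back shows a reverse barrier above the separate products that comes to 75.9 kcal/mol.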